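`CC[CH:9]=[C:6]=O.O=[C:7]=[CH:3]Br`

Four bonds are in play, C9-C7, C6-C3, C9-C6 and C3-C7, across this reaction: `CC[CH:9]=[C:6]=O.O=[C:7]=[CH:3]Br>>CC[C@H:9]1[C:6](=O)[C@H:3](Br)[C:7]1=O`. The step drawn here, read from left to right, is a [2+2] cycloaddition of two ketenes to a cyclobutane-1,3-dione.

Take the left-hand molecule, `CC[CH:9]=[C:6]=O`, as drawn. It is a ketene with an ethyl group: C9 carries that ethyl group and one hydrogen, C9 is double-bonded to C6, and C6 is double-bonded to oxygen. The other molecule, `O=[C:7]=[CH:3]Br`, is a ketene too. Here C3 carries a bromine and one hydrogen, C3 is double-bonded to C7, and C7 is double-bonded to oxygen. Each molecule therefore has one carbon with two double bonds and no hydrogen, C6 in one and C7 in the other, and one carbon that holds the substituent, C9 in one and C3 in the other. Both molecules are neutral, and the scheme shows no reagent or catalyst.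

C9-C7 forms, joining the ethyl-bearing carbon of one ketene to the oxygen-bearing carbon of the other. C6-C3 forms, joining the remaining pair in the same way, with the bromine-bearing carbon on one side. C9-C6 drops to a single bond, and C3-C7 drops to a single bond. Neither of these two links is lost, and both carbon-oxygen double bonds stay as drawn. Nothing leaves.

The product, `CC[C@H:9]1[C:6](=O)[C@H:3](Br)[C:7]1=O`, holds all six carbons, both oxygens and the bromine in one molecule. What is new in it is a four-membered carbon ring, running C9, C6, C3, C7, with ketone groups at C6 and C7 on opposite corners. C9 now bears the ethyl group and a hydrogen, C3 the bromine and a hydrogen, and each is drawn as a stereocentre.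

B3LYP-D3(BJ)/def2-SVP for energies, geometries and harmonic frequencies alike, ideal gases at 298.15 K and 1 atm each; in this class two molecules meet at the saddle point, and barriers count from the separated molecules. A Gibbs free energy of activation adds to the electronic barrier the changes in zero-point energy, thermal enthalpy and, times minus the temperature, entropy. 8.3 kcal/mol in electronic energy, 22.5 kcal/mol in free energy: a correction of +14.2 kcal/mol. Two molecules become one unit at the saddle point, so free motion turns into vibration: the entropy term alone comes to +13.3 kcal/mol. Four in five of 99 counted reactions of the class show a correction from +12.9 kcal/mol to +14.7 kcal/mol, median +13.8 kcal/mol; here it lies inside that range. For a further reaction of the class: its electronic barrier plus 13.8 kcal/mol, margin 0.9 kcal/mol: enough in at least four of five counted reactions. For this reaction the sum is 22.1 kcal/mol, the computed barrier 22.5 kcal/mol: a gap of 0.4 kcal/mol, inside the margin.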